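`CS(=O)(=O)[N:9]=[N+:4]=[N-:3].C[Si](C)(C)[C:2]#[CH:6]`

Two bonds have to be made and none has to be broken outright: N9-C2 and N3-C6, as drawn in `CS(=O)(=O)[N:9]=[N+:4]=[N-:3].C[Si](C)(C)[C:2]#[CH:6]>>C[Si](C)(C)[c:2]1[n:9](S(C)(=O)=O)[n:4][n:3][cH:6]1`. N9 is the azide nitrogen that carries the methanesulfonyl group, and it has to reach C2, the alkyne carbon that carries the trimethylsilyl group. N3, the terminal nitrogen of the azide, has to reach C6, the alkyne carbon that carries the hydrogen. N4 stands between N9 and N3. In the drawn product, C2, N9, N4, N3 and C6 make up a five-membered ring, and the two groups stand on neighbouring ring atoms, N9 and C2. As drawn, from left to right, this step is a 1,3-dipolar cycloaddition of an azide to an alkyne.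

The saddle point and the minima on both sides were optimised at B3LYP-D3(BJ)/def2-SVP, and each further level here is a single point on those geometries. How high does the barrier come out at the geometry's own level? What does each of the other levels give for this same saddle point? How far does each value stand from the first one? And what separates the two sides of the reaction at each level?

To begin, unless something else is named, an energy here is an electronic energy at B3LYP-D3(BJ)/def2-SVP in the gas phase and a barrier is counted from the separated molecules. For this step the calculation gives a barrier that comes to 8.1 kcal/mol above the separated molecules, in electronic energy at B3LYP-D3(BJ)/def2-SVP in the gas phase.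

Now the single points, beginning with the two levels that keep the basis set of the optimisation. The first of them brings a barrier that comes to 16.9 kcal/mol above the separated molecules, in electronic energy at B3LYP/def2-SVP//B3LYP-D3(BJ)/def2-SVP in the gas phase. The second yields a barrier that comes to 8.6 kcal/mol above the separated molecules, in electronic energy at PBE0-D3(BJ)/def2-SVP//B3LYP-D3(BJ)/def2-SVP in the gas phase. Three levels remain, all on the other basis set. The first of these arrives at a barrier that comes to 13.4 kcal/mol above the separated molecules, in electronic energy at PBE0-D3(BJ)/def2-TZVP//B3LYP-D3(BJ)/def2-SVP in the gas phase. Next stands a barrier that comes to 20.2 kcal/mol above the separated molecules, in electronic energy at M06-2X/def2-TZVP//B3LYP-D3(BJ)/def2-SVP in the gas phase. The third delivers a barrier that comes to 17.3 kcal/mol above the separated molecules, in electronic energy at ωB97M-V/def2-TZVP//B3LYP-D3(BJ)/def2-SVP in the gas phase.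

Now the two ends of the path, the drawn product `C[Si](C)(C)c1cnnn1S(C)(=O)=O` against the separate starting molecules `CS(=O)(=O)N=[N+]=[N-]` and `C#C[Si](C)(C)C`. Taking the levels in the same order, we start with a -67.5 kcal/mol reaction energy between the separate, relaxed molecules of the two sides, in electronic energy at B3LYP-D3(BJ)/def2-SVP in the gas phase. Then comes a -57.6 kcal/mol reaction energy between the separate, relaxed molecules of the two sides, in electronic energy at B3LYP/def2-SVP//B3LYP-D3(BJ)/def2-SVP in the gas phase. The next single point yields a -76.0 kcal/mol reaction energy between the separate, relaxed molecules of the two sides, in electronic energy at PBE0-D3(BJ)/def2-SVP//B3LYP-D3(BJ)/def2-SVP in the gas phase. After that stands a -66.5 kcal/mol reaction energy between the separate, relaxed molecules of the two sides, in electronic energy at PBE0-D3(BJ)/def2-TZVP//B3LYP-D3(BJ)/def2-SVP in the gas phase. The next in the row brings a -59.7 kcal/mol reaction energy between the separate, relaxed molecules of the two sides, in electronic energy at M06-2X/def2-TZVP//B3LYP-D3(BJ)/def2-SVP in the gas phase. The row closes with a -62.5 kcal/mol reaction energy between the separate, relaxed molecules of the two sides, in electronic energy at ωB97M-V/def2-TZVP//B3LYP-D3(BJ)/def2-SVP in the gas phase.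

Set each barrier beside the value from the geometry's own level: how far apart do they stand, and in which direction? Start again with the two levels on the basis set of the optimisation. With B3LYP-D3(BJ)/def2-SVP as the reference, B3LYP/def2-SVP//B3LYP-D3(BJ)/def2-SVP gives a barrier, counted from the separated molecules, that is 8.8 kcal/mol higher, in electronic energy in the gas phase. For the second of them, with B3LYP-D3(BJ)/def2-SVP as the reference, PBE0-D3(BJ)/def2-SVP//B3LYP-D3(BJ)/def2-SVP moves the barrier, counted from the separated molecules, by no more than 0.5 kcal/mol, in electronic energy in the gas phase: the two values count as about the same. For the three levels on the other basis set, in the same order, with B3LYP-D3(BJ)/def2-SVP as the reference, PBE0-D3(BJ)/def2-TZVP//B3LYP-D3(BJ)/def2-SVP gives a barrier, counted from the separated molecules, that is 5.3 kcal/mol higher, in electronic energy in the gas phase. Next in the row, with B3LYP-D3(BJ)/def2-SVP as the reference, M06-2X/def2-TZVP//B3LYP-D3(BJ)/def2-SVP gives a barrier, counted from the separated molecules, that is 12.1 kcal/mol higher, in electronic energy in the gas phase. And for the closing level of the row, with B3LYP-D3(BJ)/def2-SVP as the reference, ωB97M-V/def2-TZVP//B3LYP-D3(BJ)/def2-SVP gives a barrier, counted from the separated molecules, that is 9.2 kcal/mol higher, in electronic energy in the gas phase.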